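An oxygen-oxygen chain on a ring carbon, and a propanoyl group on the ring nitrogen across from it, are the groups that the drawing places on and near the reacting atoms: `CCC(=O)N1C[C:9](=[O+:6][O-:1])C1>>CCC(=O)N1C[C:9]2(C1)[O:6][O:1]2`.

As drawn, from left to right, this step is a closure of a carbonyl oxide to a dioxirane.

The molecule on the left is an amide of azetidine, a four-membered ring of three carbons and one nitrogen. Its C9 carries a double bond to O6, and O6 carries a single bond to O1. The drawing places a formal positive charge on O6 and a formal negative charge on O1, and the molecule as a whole is neutral. C9 bears no hydrogen, and the carbonyl carbon of the propanoyl group stands three bonds away from it. The molecule on the right is a spiro compound, in which C9 belongs to the azetidine ring and also to a new three-membered ring made up of C9, O6 and O1. C9-O1 forms as the new bond of that ring, and in the same step C9-O6 drops to a single bond. The drawing marks no atom-to-atom link as broken outright; what is gone is the second bond between C9 and O6. Both formal charges are gone on the right, where O6 and O1 each have two single bonds and C9 has four.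

The two reaction energies told here are taken between the reactant and the product, each at its lowest located minimum, as the product side's energy less the reactant side's; in this class one molecule becomes another; geometries, harmonic frequencies and energies are all computed at B3LYP-D3(BJ)/def2-SVP in the gas phase; 298.15 K, every species an ideal gas at 1 atm; the entropy term means minus the temperature times the entropy of the product side less that of the reactant side, so lost entropy shows as a plus.

This step's reaction energy: -24.7 kcal/mol in electronic energy, -24.0 kcal/mol in free energy; the correction is +0.7 kcal/mol.

As many molecules come out as went in, so free motion is neither won nor lost to speak of: the entropy term alone comes to +0.4 kcal/mol; the remaining +0.3 kcal/mol of the correction comes from zero-point energy and thermal enthalpy.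

Leaving the class aside and counting all 17,607 computed steps in which one molecule becomes another, none larger than 26 non-hydrogen atoms, the correction has a median of +0.1 kcal/mol, and four in five lie between -1.6 kcal/mol and +3.1 kcal/mol; so the rule by the count of molecules reads, for a step of no known class: its electronic reaction energy unchanged, with 3.0 kcal/mol as the margin.

For the 32 steps counted in this class alone the correction has a median of +1.1 kcal/mol and spans +0.3 kcal/mol to +1.6 kcal/mol in four cases of five; this step's own correction lies inside that range.

For a further step of the class: add 1.1 kcal/mol to its electronic reaction energy to obtain the one in free energy; margin 0.8 kcal/mol, which is that range's greatest distance from the median and holds at least four in five of the counted corrections; both margins are on the correction between the two kinds of energy, neither on the level's own error; this class's margin exceeds half of its median correction (0.8 kcal/mol against 1.1 kcal/mol): four in five counted steps are corrected the same way, by anything from +0.3 kcal/mol to +1.6 kcal/mol, so the class's rule gives the sign rather than the amount.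

Here the rule by the count of molecules leaves -24.7 kcal/mol as it stands, and the calculation gives -24.0 kcal/mol: a gap of 0.7 kcal/mol, inside that rule's margin of 3.0 kcal/mol.

The class's rule on this step: -24.7 kcal/mol plus 1.1 kcal/mol gives -23.6 kcal/mol, which lies 0.4 kcal/mol from the computed -24.0 kcal/mol, inside the class's margin of 0.8 kcal/mol; the nearer estimate is the class's.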